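`Fc1ccccc1[C:6]#[N+:5][O-:8].COC[C:7]#[CH:1]`

Two bonds have to be made in this step, C6-C7 and O8-C1, and they are read off the reaction as drawn: `Fc1ccccc1[C:6]#[N+:5][O-:8].COC[C:7]#[CH:1]>>COC[c:7]1[c:6](-c2ccccc2F)[n:5][o:8][cH:1]1`. The step drawn here, read from left to right, is a 1,3-dipolar cycloaddition of a nitrile oxide to an alkyne.

The nitrile oxide `[O-:8][N+:5]#[C:6]c1ccccc1F` has the reacting chain C6, N5, O8: C6 is joined to N5 by a triple bond, N5 bears the formal positive charge and O8 the formal negative charge. C6 also holds an ortho-fluorophenyl group, a benzene ring with its fluorine on the carbon next to the point of attachment. The alkyne `[CH:1]#[C:7]COC` is methyl propargyl ether. Its terminal carbon, C1, bears one hydrogen, and its internal carbon, C7, bears a methoxymethyl group through that group's methylene carbon. The product `COC[c:7]1[cH:1][o:8][n:5][c:6]1-c1ccccc1F` is an isoxazole, a ring of five atoms in the sequence C7, C6, N5, O8, C1. The new bond C6-C7 joins the carbon of the nitrile oxide to the internal alkyne carbon, and the new bond O8-C1 joins the oxygen of the nitrile oxide to the terminal alkyne carbon. The triple bonds between C6 and N5 and between C7 and C1 are gone; each of these pairs of atoms is now a pair of neighbours in the ring. The formal charges on N5 and O8 are gone as well. In the product the ortho-fluorophenyl and methoxymethyl groups stand on neighbouring ring atoms.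

Electronic energies in the gas phase are used throughout; both levels are run on one set of geometries, from B3LYP-D3(BJ)/def2-SVP; by reaction energy is meant the difference between the separate, relaxed molecules of the two sides. At B3LYP/def2-SVP this step's reaction energy is -73.6 kcal/mol; at B3LYP-D3(BJ)/def2-SVP it is -81.8 kcal/mol; the shift is -8.2 kcal/mol. Among the 231 steps counted for this class, the same change of level shifts the reaction energy by -7.0 kcal/mol in the median, by -8.5 kcal/mol to -5.4 kcal/mol in eight of ten; this step is among those counted and lies inside that span. Given a further step of the class, the estimate of the reaction energy at B3LYP-D3(BJ)/def2-SVP is the value at B3LYP/def2-SVP less 7.0 kcal/mol, allowing 1.6 kcal/mol, that span's farthest reach from its median; what the margin covers is the shift's spread among the counted steps, not the error of either level. Applied to this step, the rule turns -73.6 kcal/mol into -80.6 kcal/mol (less 7.0 kcal/mol), where B3LYP-D3(BJ)/def2-SVP gives -81.8 kcal/mol; the difference, 1.2 kcal/mol, is inside the margin.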